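`O=C1O[C@@H](C[C:5](c2cccs2)=[O:3])c2ccccc21.[FeH2:1]<-1<-2(<-[C-]#[O+])<-[P](C)(C)CC[NH:6]1CC[P:7]2(C)C`

The organic partner is a ketone: C5 carries O3 and a thiophene ring, and a methylene links C5 to a lactone ring fused to a benzene ring. In the drawing it is bound to nothing on the metal, a separate molecule beside the iron complex. Here is the step: `O=C1O[C@@H](C[C:5](c2cccs2)=[O:3])c2ccccc21.[FeH2:1]<-1<-2(<-[C-]#[O+])<-[P](C)(C)CC[NH:6]1CC[P:7]2(C)C>>[FeH+:1]<-1<-2(<-[C-]#[O+])<-[NH:6](CC[P:7]1(C)C)CC[P]2(C)C.O=C1O[C@@H](C[C@H:5](c2cccs2)[O-:3])c2ccccc21`

At the start the two drawn molecules make up a single complex. The source of energies and coordinates is the neural network potential OrbMol v2. At the start Fe1 bears carbon monoxide and an amine pincer with two dimethylphosphino arms. Fe1 also holds H1a and H1b, N6 carries H6, and an ethylene chain joins N6 to P7, which carries its methyl groups. The step is the shift of a hydride from a pincer complex of iron to a carbonyl group, as far as the ion pair. In the drawing C5-H1b forms while Fe1-H1b breaks. In the end form, O3 is drawn with a negative charge and Fe1 with a positive one.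

The drawing leaves some things open. What spin does the complex take? How far has H1b travelled at the saddle point? What holds the organic partner to the complex once O3 carries the charge? Does H1b let go of Fe1 entirely?

Now the three points, in order. The reactant form comes first. Bond lengths at the start and the end are left out, as too few were checked. The complex was taken as a singlet throughout.

Next come the atoms that move. C5-H1b is 1.65 Å at the saddle point, and Fe1-H1b comes to 1.63 Å in the transition structure. O3···H6 is 1.92 Å at the saddle point, and N6-H6 is 1.03 Å in the transition state. At the saddle point O3-C5 comes to 1.25 Å. Around the iron, Fe1-H1a is 1.55 Å in the transition structure, and Fe1-P7 is 2.20 Å at the transition state. At the transition state Fe1-N6 reads 2.07 Å.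

Then the product form. The step ends at an ion pair, in which O3 is held by H6 on N6. It is not drawn, but at the end H1b is still held by Fe1 as well.

Last, the energies. OrbMol v2 imitates ωB97M-V/def2-TZVPD, and a small network taught at that level on like steps corrected its electronic energies. The electronic energies contain no zero-point energy, and a hydrogen moves in this step. Barriers count from the starting form, in gas-phase electronic energy. The step has an activation barrier of 8.1 kcal/mol. The barrier counts from a single arrangement and conformer of the partners, and a lower one is not ruled out. Counted from the start, the final form is 2.7 kcal/mol higher. This is one step of the cycle, from a complex taken as already formed.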